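Read from the structures in `Cl[C:1]1=[CH:8][CH:4]=[CH:7]C1.Fc1ccc([CH:5]=[O:9])cc1>>Fc1ccc([C@H:5]2[C@@:1]3(Cl)C[C@H:7]([CH:4]=[CH:8]3)[O:9]2)cc1`, a chlorine sits on C1, one end of the diene in the five-membered ring, while C7, the other end, carries a hydrogen, and a methylene group links the two. On the partner, C5 bears a hydrogen and a fluorophenyl ring, and O9 is doubly bonded to C5. Two bonds must form: C1-C5 and C7-O9. C1-C8 drops to a single bond, C4-C7 drops to a single bond, C5-O9 drops to a single bond, and C8-C4 rises to a double bond. In the product the methylene group bridges C1 and C7, and the chlorine remains on C1.

The step drawn here, read from left to right, is a hetero-Diels-Alder reaction of a diene with a heterodienophile.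

This discussion concerns one saddle point, of exo shape, at which the reacting atoms form a ring of six atoms. That saddle point and the minima on both sides were optimised at B3LYP-D3(BJ)/def2-SVP, and every other level taken up in this discussion is a single point on those geometries. How high is the barrier at the level of the optimisation, and what reaction energy accompanies it? What do the other levels give for these structures, and how far does each barrier lie from the first? Each number belongs to its level and to this saddle point alone.

The level is B3LYP-D3(BJ)/def2-SVP in the gas phase, the energies are given in electronic energy and a barrier is counted from the separated molecules, unless something else is named. At the level of the optimisation, the calculation arrives at a barrier of 18.1 kcal/mol above the separated molecules, in electronic energy at B3LYP-D3(BJ)/def2-SVP in the gas phase. Alongside it stands a reaction energy that comes to -5.3 kcal/mol between the separate, relaxed molecules of the two sides, in electronic energy at B3LYP-D3(BJ)/def2-SVP in the gas phase.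

Next comes a change of basis set alone. The single point on these structures yields a barrier of 17.9 kcal/mol above the separated molecules, in electronic energy at B3LYP-D3(BJ)/6-31G(d)//B3LYP-D3(BJ)/def2-SVP in the gas phase. With it comes a reaction energy that comes to -5.7 kcal/mol between the separate, relaxed molecules of the two sides, in electronic energy at B3LYP-D3(BJ)/6-31G(d)//B3LYP-D3(BJ)/def2-SVP in the gas phase. In electronic energy in the gas phase, the change from B3LYP-D3(BJ)/def2-SVP to B3LYP-D3(BJ)/6-31G(d)//B3LYP-D3(BJ)/def2-SVP moves the barrier, counted from the separated molecules, by 0.2 kcal/mol: the two values count as about the same.

The next single point keeps the basis set of the optimisation and replaces the functional part of the level. Here the calculation reaches a barrier of 28.0 kcal/mol above the separated molecules, in electronic energy at B3LYP/def2-SVP//B3LYP-D3(BJ)/def2-SVP in the gas phase. Paired with it is a reaction energy that comes to 4.0 kcal/mol between the separate, relaxed molecules of the two sides, in electronic energy at B3LYP/def2-SVP//B3LYP-D3(BJ)/def2-SVP in the gas phase. In electronic energy in the gas phase, the change from B3LYP-D3(BJ)/def2-SVP to B3LYP/def2-SVP//B3LYP-D3(BJ)/def2-SVP raises the barrier, counted from the separated molecules, by 9.9 kcal/mol.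

The remaining single point replaces both the functional part and the basis set. On the same structures, the computed result is a barrier of 22.8 kcal/mol above the separated molecules, in electronic energy at M06-2X/def2-TZVP//B3LYP-D3(BJ)/def2-SVP in the gas phase. Beside it stands a reaction energy that comes to -6.9 kcal/mol between the separate, relaxed molecules of the two sides, in electronic energy at M06-2X/def2-TZVP//B3LYP-D3(BJ)/def2-SVP in the gas phase. In electronic energy in the gas phase, the change from B3LYP-D3(BJ)/def2-SVP to M06-2X/def2-TZVP//B3LYP-D3(BJ)/def2-SVP raises the barrier, counted from the separated molecules, by 4.7 kcal/mol.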